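Student: How high is the barrier of this step, and how much does the number differ from level to level?

Tutor: Let us begin with what the structures show: `O=[C:6]=[CH2:4].FC(F)[C:7]#[CH:3]>>O=[C:6]1[CH2:4][CH:3]=[C:7]1C(F)F`. In the ketene, C6 carries the oxygen and C4 is a methylene end. In the alkyne, C7 bears the difluoromethyl group, and C3, its neighbour, carries one hydrogen. Two bonds form, C4-C3 and C6-C7: the methylene end joins the alkyne carbon with the hydrogen, and the carbon with the oxygen joins the alkyne carbon with the difluoromethyl group. C4-C6 drops to a single bond. C7-C3, triple in the alkyne, is double in the product. The product ring has four atoms, C6, C4, C3 and C7, and the difluoromethyl group stands on C7, next to the carbon with the oxygen.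

As drawn, from left to right, this step is a [2+2] cycloaddition of a ketene with an alkyne to a cyclobutenone.

So your question comes in three parts. How high is the saddle point between these two sides? What energy separates the two sides? And how far does each number differ from one level to another?

The saddle point and the minima on both sides were optimised at B3LYP-D3(BJ)/def2-SVP, and each further level here is a single point on those structures. What follows is electronic energy at B3LYP-D3(BJ)/def2-SVP in the gas phase, with each barrier counted from the separated molecules, wherever nothing else is named.

The climb to the saddle point comes out as a 24.3 kcal/mol barrier at B3LYP-D3(BJ)/def2-SVP in the gas phase, in electronic energy, above the separated molecules. The step from the two reactants to `O=C1CC=C1C(F)F` carries a -44.0 kcal/mol reaction energy at B3LYP-D3(BJ)/def2-SVP in the gas phase, in electronic energy, between the separate, relaxed molecules of the two sides.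

Now keep the functional and change the basis set. How large is the shift then? This single point yields a 27.6 kcal/mol barrier at B3LYP-D3(BJ)/def2-TZVP//B3LYP-D3(BJ)/def2-SVP in the gas phase, in electronic energy, above the separated molecules. With B3LYP-D3(BJ)/def2-SVP as the reference, B3LYP-D3(BJ)/def2-TZVP//B3LYP-D3(BJ)/def2-SVP gives a barrier, counted from the separated molecules, that is 3.3 kcal/mol higher, in electronic energy in the gas phase. The step from the two reactants to the ring carries a -36.7 kcal/mol reaction energy at B3LYP-D3(BJ)/def2-TZVP//B3LYP-D3(BJ)/def2-SVP in the gas phase, in electronic energy, between the separate, relaxed molecules of the two sides.

Next, keep that basis set and change the functional. What does the saddle point come to then? This single point yields a 31.1 kcal/mol barrier at ωB97X-D/def2-TZVP//B3LYP-D3(BJ)/def2-SVP in the gas phase, in electronic energy, above the separated molecules. With B3LYP-D3(BJ)/def2-SVP as the reference, ωB97X-D/def2-TZVP//B3LYP-D3(BJ)/def2-SVP gives a barrier, counted from the separated molecules, that is 6.8 kcal/mol higher, in electronic energy in the gas phase. For the step as a whole, the calculation has a -42.3 kcal/mol reaction energy at ωB97X-D/def2-TZVP//B3LYP-D3(BJ)/def2-SVP in the gas phase, in electronic energy, between the separate, relaxed molecules of the two sides.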